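In the step `COc1ccc([CH2:4][C:3][Cl:6])cc1>>COc1ccc(/[CH:4]=[CH:3]\[Cl:6])cc1`, which bonds change, and where does its barrier stand among steps of its kind?

The bond H4-C3 has to form and the bond H4-C4 has to break. As drawn, from left to right, this step is a 1,2-shift of hydrogen in a singlet carbene.

The reactant carries a benzene ring of six carbon atoms with two substituents in para positions: a methoxy group and a two-carbon chain. The oxygen of the methoxy group is bonded to a ring carbon and to a methyl carbon. The chain begins at C4, a methylene carbon, which is bonded to the ring, to C3 and to two hydrogen atoms, one of them H4. C3 is the carbene carbon. As drawn it has two neighbours, C4 and Cl6, and it bears no hydrogen. The carbene centre therefore has a chlorine atom directly on it, and the aryl ring stands on the neighbouring C4. The methoxy group and the ring carbons carry no atom labels, and none of their bonds changes as drawn. The second hydrogen on C4 also stays on that carbon, and Cl6 stays on C3. Both reacting carbons lie in the chain, and they are bonded to each other in the reactant and in the product.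

The product is an alkene in which C4-C3 rises to a double bond. C3 now bears the former H4 and Cl6, C4 bears the ring and one hydrogen, and as drawn the ring and Cl6 stand cis across that double bond.

On geometries from B3LYP-D3(BJ)/def2-SVP throughout: electronic energies in the gas phase, with barriers from the reactant at its lowest located minimum. Between B3LYP/def2-SVP and B3LYP-D3(BJ)/def2-SVP this step's barrier moves by +0.6 kcal/mol: from 7.6 kcal/mol to 8.2 kcal/mol. The 117 steps of its class computed alike show +0.3 kcal/mol in the median for that change, eight of ten between 0.0 kcal/mol and +1.3 kcal/mol: this step lies inside that span. Between B3LYP/def2-SVP and B3LYP-D3(BJ)/def2-SVP the class's median move is small, +0.3 kcal/mol: on a next step of this class computed alike it is the allowance that counts: 1.0 kcal/mol around the barrier at B3LYP/def2-SVP with the median added, as in eight of ten or more of these steps. On this step itself 7.6 kcal/mol with the median added gives 7.9 kcal/mol, 0.3 kcal/mol from the 8.2 kcal/mol at B3LYP-D3(BJ)/def2-SVP: within that allowance; without the median added the miss is 0.6 kcal/mol; this step is one of the 117 steps counted.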